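Which groups sit on or next to the reacting atoms of `C[B:8](C)[C@@H:4]1[CH:3]=[CH:1][CH:9]=[C:6]1c1ccco1>>C[B:8](C)[C@H:3]1[CH:4]=[C:6](c2ccco2)[CH:9]=[CH:1]1`? The step drawn here, read from left to right, is a [1,5]-sigmatropic shift of a boryl group around a cyclopentadiene ring.

The reactant ring has five carbons, in the order C4, C3, C1, C9, C6. C4 is its one saturated ring atom, and a stereocentre as drawn. It bears a hydrogen and the boron B8, and B8 carries two methyl groups. C3, on one side of C4, bears a hydrogen and is doubly bonded to C1. C6, on the other side, bears a furan ring, joined through the carbon next to the furan oxygen, and is doubly bonded to C9. C1 and C9 each bear a hydrogen and are linked by a single bond.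

Which ring carbon takes up the boron? The labels of the product name it: B8-C3 is the new bond, and B8-C4 is lost. The boron keeps both methyl groups, and its new neighbour is the hydrogen-bearing carbon, with the furan-bearing C6 left unbonded to boron.

What becomes of the double bonds? C3-C1 drops to a single bond, and C9-C6 drops to a single bond. C4-C6 rises to a double bond, and C1-C9 rises to a double bond. The new diene therefore has C3 as its saturated ring atom and stereocentre, bearing a hydrogen and the dimethylboryl group, while C4 now bears a hydrogen alone.

Does anything change outside the ring and the boron? Each ring carbon keeps its hydrogen, C6 keeps the furan ring, and the bonds inside the furan ring are the same on both sides.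

Counted from the reactant at its lowest located minimum: electronic energies, gas phase, geometries from B3LYP-D3(BJ)/def2-SVP throughout. At B3LYP-D3(BJ)/def2-SVP this step's barrier is 4.7 kcal/mol, at ωB97M-V/def2-TZVP 3.9 kcal/mol: a move by -0.8 kcal/mol. That move has a median of -1.2 kcal/mol in its class (38 steps computed alike) and runs from -2.2 kcal/mol to -0.5 kcal/mol in eight of ten: this step lies inside that span. For a next step of this class computed alike: add the class's median to the barrier at B3LYP-D3(BJ)/def2-SVP and allow for 1.0 kcal/mol: in eight of ten or more of these steps the sum lay that near the barrier at ωB97M-V/def2-TZVP. This step's own sum, 3.5 kcal/mol, misses its barrier at ωB97M-V/def2-TZVP by 0.4 kcal/mol: within the allowance; without the median added the miss is 0.8 kcal/mol; this step is one of the 38 steps counted.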